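Two reactants, and the groups on their reacting atoms come straight off the drawing: `O=C1CC[N+:6](=[CH2:4])[N-:9]1.CC[C:7](C)=[CH2:5]>>CC[C@@:7]1(C)[N:9]2C(=O)CC[N:6]2[CH2:4][CH2:5]1`. The first molecule has a five-membered ring with two nitrogens side by side. N6 carries the formal plus charge and holds C4, a methylene end, by a double bond. N9 carries the formal minus charge, and a carbonyl group stands right beside it. In the second molecule, C5 is a methylene end too. C7 carries a methyl group and an ethyl group, and it has no hydrogen.

As drawn, from left to right, this step is a 1,3-dipolar cycloaddition of an azomethine imine to an alkene.

I read the bonds now. Two bonds form: C4-C5 and N9-C7. C4-N6 drops to a single bond. C5-C7 drops to a single bond. C7 then has four neighbours: the methyl, the ethyl, C5 and N9. The drawn product has two five-membered rings joined through the nitrogen-nitrogen bond, and it has no formal charges.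

What geometry do I stand on? The saddle point and the minima on both sides were optimised at B3LYP-D3(BJ)/def2-SVP, and the saddle point has the exo shape. Every other level here is a single point on those geometries. How high is the barrier for this step? What does each other level give for this one saddle point? How far does each stand from the geometry's own level?

Unless something else is named, an energy here is an electronic energy at B3LYP-D3(BJ)/def2-SVP in the gas phase and a barrier is counted from the separated molecules. I begin with the saddle point as optimised, and the calculation finds a barrier that comes to 3.1 kcal/mol above the separated molecules, in electronic energy at B3LYP-D3(BJ)/def2-SVP in the gas phase. Next I keep the basis set and take another functional. That single point gives a barrier that comes to 5.0 kcal/mol above the separated molecules, in electronic energy at ωB97X-D/def2-SVP//B3LYP-D3(BJ)/def2-SVP in the gas phase. Then I take a different functional and a different basis set. This single point brings a barrier that comes to 5.0 kcal/mol above the separated molecules, in electronic energy at M06-2X/6-31G(d)//B3LYP-D3(BJ)/def2-SVP in the gas phase.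

Now the two sides of the step, with the saddle point set aside. I keep the same sequence of levels. I start from a reaction energy of -44.8 kcal/mol between the separate, relaxed molecules of the two sides, in electronic energy at B3LYP-D3(BJ)/def2-SVP in the gas phase. The single point with the same basis set has a reaction energy of -54.2 kcal/mol between the separate, relaxed molecules of the two sides, in electronic energy at ωB97X-D/def2-SVP//B3LYP-D3(BJ)/def2-SVP in the gas phase. The remaining single point has a reaction energy of -50.7 kcal/mol between the separate, relaxed molecules of the two sides, in electronic energy at M06-2X/6-31G(d)//B3LYP-D3(BJ)/def2-SVP in the gas phase.

I go back to the barrier and set each single point against the geometry's own level, in the same sequence. For the single point with the same basis set, from B3LYP-D3(BJ)/def2-SVP to ωB97X-D/def2-SVP//B3LYP-D3(BJ)/def2-SVP the barrier, counted from the separated molecules, rises by 1.9 kcal/mol; both barriers are in electronic energy in the gas phase. For the remaining single point, from B3LYP-D3(BJ)/def2-SVP to M06-2X/6-31G(d)//B3LYP-D3(BJ)/def2-SVP the barrier, counted from the separated molecules, rises by 1.9 kcal/mol; both barriers are in electronic energy in the gas phase. Outside that comparison, ωB97M-V/def2-TZVP, which benchmarks usually find more accurate, gives this step a barrier of 8.8 kcal/mol and a reaction energy of -47.0 kcal/mol on the same geometries.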